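`CC(=O)c1ccc([C@@H:7]2[CH:2]=[CH:1][CH2:3][S@@:4](=O)[O:9]2)cc1`

The bonds of this step change within a ring of six atoms: C7, C2, C1, C3, S4 and O9, joined in that sequence, with O9 bound back to C7. C7 bears one hydrogen and a benzene ring, and that benzene ring has an acetyl group para to C7. C2 and C1 share the double bond of the ring, C3 is a methylene carbon, and S4 carries a further oxygen atom, doubly bonded and outside the ring. C7 and S4 are both stereocentres in the drawing, and neither is one on the product side.

The labelled reaction is `CC(=O)c1ccc([C@@H:7]2[CH:2]=[CH:1][CH2:3][S@@:4](=O)[O:9]2)cc1>>CC(=O)c1ccc(/[CH:7]=[CH:2]\[CH:1]=[CH2:3])cc1.O=[S:4]=[O:9]`. The step drawn here, read from left to right, is a retro-hetero-Diels-Alder loss of sulfur dioxide from a sultine to a diene.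

Two bonds break, C3-S4 and C7-O9. O9 stays on S4, so O9-S4 gains double-bond character and the sulfur ends up with two double bonds to oxygen. C1-C2 drops to a single bond. C3-C1 rises to a double bond and C2-C7 rises to a double bond. The four carbons C7, C2, C1 and C3 stay joined as a chain, and this chain, with the benzene ring still on C7, is the diene of the product side. The acetyl group and the benzene ring appear unchanged on both sides of the arrow. The transition state is endo, and its reacting atoms form a ring of six atoms.

Two conventions apply from here on. Unless something else is named, an energy here is an electronic energy at B3LYP-D3(BJ)/def2-SVP in the gas phase, and a barrier is counted from the minimum at the reactant end of the path. By bond order is meant the Wiberg bond order in the IAO basis, by charge the IAO charge.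

What lengths and bond orders do C3-S4 and C7-O9 have at a point on the climb? In the calculation, at 23% of the stretch of the path in which the bonds change the electronic energy at B3LYP-D3(BJ)/def2-SVP in the gas phase is 12.6 kcal/mol above the minimum at the reactant end of the path, with C3-S4 at 2.05 Å (bond order 0.67), C7-O9 at 1.67 Å (0.73).

C3, S4, C7 and O9 remain the atoms to watch. Where does the transition state lie? The transition state comes at 46% of the stretch of the path in which the bonds change, and judged by how far the bond changes have come, the transition state is central.

How high does the path stand at that point? The path has a barrier of 20.2 kcal/mol in electronic energy above the minimum at the reactant end of the path at B3LYP-D3(BJ)/def2-SVP in the gas phase. Beside it stands a barrier of 26.0 kcal/mol in electronic energy above the minimum at the reactant end of the path at ωB97M-V/def2-TZVP//B3LYP-D3(BJ)/def2-SVP in the gas phase. The path runs in one stage.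

What do C3-S4 and C7-O9 look like beyond the transition state? On the computed path, at 74% of the stretch of the path in which the bonds change the electronic energy at B3LYP-D3(BJ)/def2-SVP in the gas phase is 15.0 kcal/mol above the minimum at the reactant end of the path, with C3-S4 at 2.50 Å (bond order 0.19), C7-O9 at 2.36 Å (0.10). At 74% of that stretch the path is not yet at its end: the energy there lies 7.2 kcal/mol above the minimum at the product end of the path. The calculation finds a reaction energy in electronic energy between the minima at the two ends of the path at B3LYP-D3(BJ)/def2-SVP in the gas phase that comes to 7.8 kcal/mol.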